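Someone forecasting this step blind can see the structures, the bonds that change, the level and the medium, and no number of the calculation. The reaction as drawn is `[H]/[O+]=[C-:1]\[N:5]=[CH:3]/[NH:6][CH3:9]>>[H]/[N:6]=[CH:3]/[N:5]=[C:1](/O)[CH3:9]`. On the left, C9 is the methyl carbon on N6, while C1 is bonded to the oxygen and to N5 and bears a formal negative charge against the formal positive charge on oxygen. On the right, C9 stands on C1, which also carries the hydroxyl group, and N6 has its hydrogen and a double bond to C3. So C9-C1 forms, C9-N6 breaks, C3-N6 and C1-N5 rise to double bonds, and C3-N5 and the bond from C1 to the oxygen drop to single bonds.

The forecaster pictured the reactant as a singlet carbene at C1 with its empty orbital fed by the oxygen and N5. The forecaster concluded that a high-energy carbene would become a closed-shell conjugated molecule, and that the step should be strongly exothermic. The difficulty was expected at the transition state, where C9 would have to stay bonded to N6 and C1 at once. The forecaster reasoned that the trigonal backbone atoms would prefer planarity, and that a single orbital lobe of C9 would have to point at both ends. That arrangement was expected to be bent, with long partial bonds to both termini. The forecaster argued that a nucleophilic carbene and an exothermic step should hold the barrier beneath that of a thermoneutral alkyl shift. The forecaster thought that the angular demands of the bent bridge should still cost energy. The forecaster reasoned that a bridge of a single atom should be symmetric in nature, and that the transition state would be central overall.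

From here on, energies are given in electronic energy at M06-2X/def2-TZVP//B3LYP-D3(BJ)/def2-SVP in the gas phase, unless something else is named, and a barrier is counted from the minimum at the reactant end of the path. Over the full step the calculation finds a reaction energy in electronic energy between the minima at the two ends of the path at M06-2X/def2-TZVP//B3LYP-D3(BJ)/def2-SVP in the gas phase that comes to -44.7 kcal/mol. The path runs in one stage, and the climb to its saddle point comes out as a 54.7 kcal/mol barrier in electronic energy above the minimum at the reactant end of the path at M06-2X/def2-TZVP//B3LYP-D3(BJ)/def2-SVP in the gas phase. The blind forecast of 42.0 kcal/mol for the barrier in electronic energy above the minimum at the reactant end of the path at M06-2X/def2-TZVP//B3LYP-D3(BJ)/def2-SVP in the gas phase lies 12.7 kcal/mol under the calculated value.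

In the optimised structures the breaking bond runs from C9-N6 at 1.45 Å at the reactant end of the path to C9-N6 at 2.01 Å at the transition state. For this breaking bond, the forecast of 1.90 Å for C9-N6 is 0.11 Å shorter than the calculated value and counts as a hit. On the forming side the calculation places C9-C1 at 2.28 Å on the way to C9-C1 at 1.50 Å at the product end of the path. The blind forecast of 2.15 Å for C9-C1 at the transition state is 0.13 Å shorter than the calculated value and counts as a hit.

The electronic structure of the saddle point comes next, and the bond orders are of Wiberg's kind, in the IAO basis and the charges are IAO charges, at B3LYP-D3(BJ)/def2-SVP. The two bonds to the methyl carbon carry a bond order of 0.42 for C9-C1 at the transition state and a bond order of 0.49 for C9-N6. The backbone carries a bond order of 1.56 for C3-N6 and a bond order of 1.32 for C3-N5. Among the charges, the receiving carbon pairs C1 with a charge of 0.01 e at the reactant end of the path with C1 with a charge of 0.16 e at the transition state. For the migrating carbon the pair is C9 with a charge of -0.28 e at the reactant end of the path and C9 with a charge of -0.32 e at the transition state. The nitrogen that gives up the methyl group shows N6 with a charge of -0.30 e at the reactant end of the path and N6 with a charge of -0.38 e at the transition state. C9-N6 has covered 52% of the way to its product bond order, and C9-C1 has covered 41% of the way to its product bond order. On average the two forming and breaking bonds stand at 47% of their change in bond order, with a synchronicity of 0.88 at the transition state. Concerning where the saddle point lies along the path, the blind forecast that the transition state would be central holds: the transition state is central.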